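What sits at the reacting atoms of `C[C:1](=[O:4])/[CH:7]=[C:2](/CC#N)[CH3:8]>>C/[C:1]([OH:4])=[CH:7]/[C:2](CC#N)=[CH2:8]`? C1 is the carbonyl carbon, with O4 doubly bonded to it and a methyl group attached. C7 bears one hydrogen and stands between C1 and C2, with its double bond to C2. C2 carries a cyanomethyl group and the methyl carbon C8, and H8 is one of the three hydrogens on C8.

As drawn, from left to right, this step is a [1,5] sigmatropic shift of hydrogen from a methyl group, cis to the carbonyl group, to the oxygen of an enone or enal, giving a dienol.

Which bonds change? The H8-C8 bond breaks and the H8-O4 bond forms. C1-O4 drops to a single bond, and C2-C7 drops to a single bond. C7-C1 rises to a double bond, and C8-C2 rises to a double bond.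

What do the reacting atoms bear in the product, `[CH2:8]=[C:2](/[CH:7]=[C:1](/C)[OH:4])CC#N`? C1 now bears a hydroxyl group, and C8 is a methylene end on C2.

Counted from the reactant at its lowest located minimum: electronic energies, gas phase, geometries from B3LYP-D3(BJ)/def2-SVP throughout.

At B3LYP/def2-SVP this step's barrier is 28.2 kcal/mol, at B3LYP-D3(BJ)/def2-SVP 27.8 kcal/mol: a move by -0.4 kcal/mol. In its class the 225 steps computed alike have a median move of -0.3 kcal/mol; the middle eight tenths reach from -0.6 kcal/mol to +0.2 kcal/mol: this step lies inside that span. At -0.3 kcal/mol the class's median move adds little, so the allowance matters most; take the barrier at B3LYP/def2-SVP of a next step computed alike and add the median of its class; the barrier at B3LYP-D3(BJ)/def2-SVP should lie within 0.5 kcal/mol of that: it held in eight of ten or more of these steps. With no median added, this step's two barriers, 28.2 kcal/mol and 27.8 kcal/mol, are 0.4 kcal/mol apart; the sum with the median is 27.9 kcal/mol, 0.1 kcal/mol the distance left: within the allowance. The 225 steps counted include this step.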